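The step as drawn is `CCC[C:7]([CH:3]=[CH2:4])=[CH2:9].N#C[C:8]#[CH:5]>>CCC[C:7]1=[CH:3][CH2:4][C:8](C#N)=[CH:5][CH2:9]1`. On the left, the chain of four carbons C4, C3, C7 and C9 carries one substituent: the propyl group stands on C7, while its neighbour C3 bears a hydrogen. C9 is a methylene end bonded directly to C7, and C4 is a methylene end bonded to C3. In the other molecule, C8 carries the cyano group and C5 carries a hydrogen.

Which bonds have to change? C4-C8 forms and C9-C5 forms, and with them a ring of six carbons closes in the product. C3-C7 rises to a double bond, while C4-C3 drops to a single bond and C7-C9 drops to a single bond. C8-C5, triple on the left, is double on the right, with the cyano group still on C8 and the propyl group still on C7. As drawn, from left to right, this step is a Diels-Alder reaction with an alkyne as the dienophile.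

Where was the geometry found? The saddle point, where the reacting atoms form a ring of six atoms, and the minima on both sides were optimised at B3LYP-D3(BJ)/def2-SVP, and every other level here is a single point on those structures. Two questions stay open: how high is the barrier at each level, and how far does the number shift from one level to the next?

Start at the geometry's own level. Unless something else is named, an energy here is an electronic energy at B3LYP-D3(BJ)/def2-SVP in the gas phase and a barrier is counted from the separated molecules. For this step the calculation gives a barrier of 12.2 kcal/mol above the separated molecules, in electronic energy at B3LYP-D3(BJ)/def2-SVP in the gas phase. Between the two sides of the reaction lies a -69.7 kcal/mol reaction energy between the separate, relaxed molecules of the two sides, in electronic energy at B3LYP-D3(BJ)/def2-SVP in the gas phase.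

What does M06-2X/6-311+G(d,p) say about this saddle point? Its single point yields a barrier of 17.3 kcal/mol above the separated molecules, in electronic energy at M06-2X/6-311+G(d,p)//B3LYP-D3(BJ)/def2-SVP in the gas phase. Across the reaction it comes to a -67.6 kcal/mol reaction energy between the separate, relaxed molecules of the two sides, in electronic energy at M06-2X/6-311+G(d,p)//B3LYP-D3(BJ)/def2-SVP in the gas phase. And the shift against the geometry's own level? From B3LYP-D3(BJ)/def2-SVP to M06-2X/6-311+G(d,p)//B3LYP-D3(BJ)/def2-SVP the barrier, counted from the separated molecules, rises by 5.1 kcal/mol; both barriers are in electronic energy in the gas phase.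

Next, what does PBE0-D3(BJ)/def2-TZVP give? Here the single point arrives at a barrier of 11.9 kcal/mol above the separated molecules, in electronic energy at PBE0-D3(BJ)/def2-TZVP//B3LYP-D3(BJ)/def2-SVP in the gas phase. The reaction itself stands at a -75.2 kcal/mol reaction energy between the separate, relaxed molecules of the two sides, in electronic energy at PBE0-D3(BJ)/def2-TZVP//B3LYP-D3(BJ)/def2-SVP in the gas phase. And the shift against the geometry's own level? From B3LYP-D3(BJ)/def2-SVP to PBE0-D3(BJ)/def2-TZVP//B3LYP-D3(BJ)/def2-SVP the barrier, counted from the separated molecules, moves by 0.3 kcal/mol: the two values count as about the same; both barriers are in electronic energy in the gas phase.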